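We put the reaction on the board as drawn: `C=[C:1]([NH2:9])[N:7](C)[N:3]=O>>C=[C:1]=[N:7]C.O=[N:3][NH2:9]`. Among the atoms of the nitrosamine and amino groups, is it the methyl-bearing nitrogen that is most negative at the transition state of the three places?

The reactant `C=[C:1]([NH2:9])[N:7](C)[N:3]=O` is an alkene whose inner carbon holds an amino group and a methylated nitrogen that bears a nitroso group. The products are `C=[C:1]=[N:7]C` and `O=[N:3][NH2:9]`. In the step N9-N3 forms, while C1-N9 breaks and N7-N3 breaks. We keep in mind that where the path ends, the product molecules lie side by side in one complex.

Reactant end of the path, transition state, product end: in that order, the labelled atoms' IAO charges, at B3LYP-D3(BJ)/def2-SVP, in e: N9 -0.50, -0.41, -0.33; C1 0.22, 0.25, 0.21; N7 -0.02, -0.33, -0.20; N3 0.11, 0.19, 0.15. N7 is the nitrogen that holds the methyl group, set between the alkene carbon C1 and the nitroso nitrogen N3, and of the three places it is at the transition state that N7 is most negative: by 0.31 e against the reactant end of the path, by 0.13 e against the product end. Summed without regard to sign, the charge on the labelled atoms is larger at the transition state than at either end of the path.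

Again reactant end, transition state, product end of the path: the Wiberg orders (IAO basis, at B3LYP-D3(BJ)/def2-SVP) of the bonds that change: N9-N3 0.02, 0.75, 1.34; C1-N9 1.16, 0.44, 0.01; N7-N3 1.25, 0.23, 0.00; N7-C1 1.05, 1.59, 2.12. N7-N3 is the link from the methylated nitrogen to the nitroso group, N9-N3 the new link from the amino nitrogen to that same nitroso nitrogen, and of the bonds that form or break, N7-N3, which breaks, has come furthest at the transition state, 81% of its change in bond order, and N9-N3, which forms, least, 55%. Over the bonds that form or break (N9-N3, C1-N9 and N7-N3), and not over those that only change their order, the synchronicity at the transition state comes to 0.89; at 1 all of them would have gone through the same share of their change in bond order. The Wiberg orders of an atom's own changing bonds, summed at the reactant end of the path, then at the transition state, then at the product end: N7 (N7-N3 and N7-C1): 2.30, 1.82, 2.12, with its lowest value at the transition state. Of every 100 labelled atoms, in the steps computed for this set as this one was, that have two or more changing bonds and are more negative at the transition state than at either end of the path, the sum of these bonds' orders is lowest at the transition state, by 0.10 or more against both ends, in 95, neither lowest nor highest by that much in 5, and highest in 0; N7 is one of the 95 with the lowest sum at the transition state.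

The reacting atoms C1, N9, N3 and N7 close a ring of four at the transition state, and for the passage through it our calculation gives a barrier in electronic energy above the minimum at the reactant end of the path at ωB97M-V/def2-TZVP//B3LYP-D3(BJ)/def2-SVP in the gas phase that comes to 77.5 kcal/mol.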